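`C[C:7](=O)[O:1]/[CH:5]=[N:2]/c1ccco1>>C[C:7](=O)[N:2](c1ccco1)[CH:5]=[O:1]`

`CC(C)/[N:2]=[CH:5]/[O:1][C:7](C)=O>>CC(C)[N:2]([C:7](C)=O)[CH:5]=[O:1]`

The pair shown is made of two reactions of a single class: from left to right as drawn, a Mumm rearrangement each time.

Both the 2-furyl member and the isopropyl member carry the same acetyl group, with C7 as its carbonyl carbon, and the same chain of atoms C7, O1, C5, N2 on the left-hand side. There, in each reaction, one molecule stands: C7 is bonded to O1, O1 to C5, and C5 to N2 by a double bond. On the right-hand side stands one molecule again: N2 carries the acetyl group through C7 and a formyl group through C5, and O1 is the oxygen of that formyl group. In both reactions N2-C7 forms and O1-C7 breaks. C5-O1 rises to a double bond, and C5-N2 drops to a single bond.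

The one group that is changed is the substituent on N2. In the 2-furyl member it is a five-membered furan ring, bonded to N2 through the ring carbon next to the ring oxygen. In the isopropyl member it is a carbon bearing two methyl groups and one hydrogen, bonded to N2 through that carbon. On both sides of each reaction this group sits directly on N2, an atom whose bonds change. Its attached carbon stands one atom removed from C5 and, on the right-hand side, from C7 as well.

Neither the kind of energy nor the level changes: each number is an electronic reaction energy at B3LYP-D3(BJ)/def2-SVP; which member has the lower, that is the more negative, reaction energy is said only for differences above 1.0 kcal/mol; both reaction energies are defined alike: the difference between the reactant and the product, each at its lowest located minimum, with the left-hand side subtracted; the structures of reactants and products were optimised once, in the gas phase, and both media use them.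

For the reaction energy in the gas phase the calculation returns -11.6 kcal/mol for the 2-furyl member and -16.6 kcal/mol for the isopropyl member, so that the isopropyl member lies 5.0 kcal/mol lower.

The 2-furyl member has a reaction energy of -11.4 kcal/mol in a conductor-like polarizable continuum model of toluene, the isopropyl member one of -17.0 kcal/mol; the isopropyl member's reaction energy is the lower of the two, by 5.6 kcal/mol.

Subtracting the 2-furyl member's reaction energy from the isopropyl member's gives the energy of a formal exchange: the isopropyl member's reaction forwards, the 2-furyl member's backwards.

The shifts from the gas phase to the conductor-like model of toluene are +0.2 kcal/mol (the 2-furyl member) and -0.4 kcal/mol (the isopropyl member); that takes the difference from -5.0 kcal/mol to -5.6 kcal/mol: a change of 0.6 kcal/mol.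

For 136 pairs from 109 reactions of the class, signs aside, the median is 0.5 kcal/mol for a reaction energy's shift and 0.3 kcal/mol for a difference's change, and 0.6 kcal/mol bounds the change in eight pairs out of ten; of 96 pairs with a lower member in the gas phase, that member is still the lower in the conductor-like model of toluene in 93, the other one in none, and the call is too close in 3; this pair is part of that count.

In the case of one more pair from this class, estimate the difference in the conductor-like model of toluene by the one in the gas phase; eight times out of ten the two lie within 0.6 kcal/mol; of the 96 ranked pairs the ranking survives in 93; the 0.3 kcal/mol of a difference compares with 0.5 kcal/mol for a reaction energy on its own: larger, though not double; agreement between the two settings is counted; the accuracy of the continuum model is a separate matter.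

This pair: a change of 0.6 kcal/mol in the difference, within the 0.6 kcal/mol that covers eight pairs in ten; the ranking is the same both times: the isopropyl member lies lower in the gas phase and in the conductor-like model of toluene.

How often such an estimate holds was counted on some computed cases of the class; for further cases it may hold less often.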